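Which bonds have to be made and broken in this reaction: `Cc1ccc[n:7]c1.Clc1ccc([C:3](=[O:9])[O:4][OH:6])cc1>>Cc1ccc[n+:7]([O-:6])c1.Clc1ccc([C:3]([OH:9])=[O:4])cc1`? The step drawn here, read from left to right, is an oxidation of a pyridine at nitrogen to its N-oxide by a peracid. Two bonds form, N7-O6 and H6-O9, and two break, O6-H6 and O6-O4. What are the two molecules you start from? The pyridine is `Cc1ccc[n:7]c1`: a six-membered ring of five carbons and N7, with a methyl group on a ring carbon that is separated from N7 by one other ring carbon. As drawn, N7 bears no hydrogen and no charge. The peracid is `[O:9]=[C:3]([O:4][OH:6])c1ccc(Cl)cc1`. Its benzene ring carries a chlorine atom and, on the opposite ring carbon, C3. C3 bears a double bond to O9 and a single bond to O4; O4 is joined to O6, and O6 carries H6. Which atom changes partners at the nitrogen? O6 is the atom handed over: it starts between O4 and H6 and ends on N7 alone. And at the carbon? C3-O9 drops to a single bond, and O4-C3 rises to a double bond. What is new in the products? In `Cc1ccc[n+:7]([O-:6])c1`, N7 bears O6, with a formal positive charge on N7 and a formal negative charge on O6. The other product, `[O:4]=[C:3]([OH:9])c1ccc(Cl)cc1`, is a carboxylic acid whose O9 bears the former H6. The geometries come from B3LYP-D3(BJ)/def2-SVP; the barriers, electronic energies in the gas phase, count from the separated molecules. This step's barrier reads 9.3 kcal/mol at B3LYP-D3(BJ)/def2-SVP and 19.4 kcal/mol at ωB97M-V/def2-TZVP, a move by +10.1 kcal/mol. The median move among 58 steps of its class computed alike is +10.6 kcal/mol; eight of ten are found in the span from +10.1 kcal/mol to +12.0 kcal/mol: this step lies at the lower edge of that span. The ωB97M-V/def2-TZVP barrier of a next step computed alike is estimated from its B3LYP-D3(BJ)/def2-SVP barrier by adding the class's median, and 1.4 kcal/mol is the allowance: among the steps counted the allowance covered eight of ten or more. The bare distance between this step's two barriers is 10.1 kcal/mol; once the median is added the distance is 0.5 kcal/mol (the sum: 19.9 kcal/mol): within the allowance. The 58 steps counted include this step.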